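If I swap the trimethylsiloxy group on this ring for a phenyl group, what happens to the step that gives off a hydrogen molecule?

Let's start with the drawing, and with what sits where. The first molecule is `C[Si](C)(C)O[C:8]1=[CH:6][CH2:7][CH:9]=[C:3](C)[CH2:1]1`. It has a six-membered ring with two double bonds, C8-C6 and C9-C3. The trimethylsiloxy group stands on C8 and a methyl group stands on C3. The two saturated ring carbons are C1, between C3 and C8, and C7, between C6 and C9. The second molecule is `C[C:3]1=[CH:9][CH2:7][CH:6]=[C:8](c2ccccc2)[CH2:1]1`. Its labels lie in the same places, with the phenyl group on C8.

Now read the reaction itself, `C[Si](C)(C)O[C:8]1=[CH:6][CH2:7][CH:9]=[C:3](C)[CH2:1]1>>C[Si](C)(C)O[c:8]1[cH:6][cH:7][cH:9][c:3](C)[cH:1]1.[H][H]`. One bond forms, H7-H1, and two break, H7-C7 and C1-H1. The phenyl member goes the same way, as `C[C:3]1=[CH:9][CH2:7][CH:6]=[C:8](c2ccccc2)[CH2:1]1>>C[c:3]1[cH:9][cH:7][cH:6][c:8](-c2ccccc2)[cH:1]1.[H][H]`, and each ring ends up as a benzene ring. C8 stands on none of those three bonds. It is a direct neighbour of C1, which gives up H1, and it is two bonds away from C7, with C6 in between.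

That leaves your question in several parts. How high is the barrier in each member? Does the bond beside the varied group stand anywhere different at the transition state from the bond across the ring? And where does each step end?

Take the barrier to begin with. Barriers are counted from the minimum at the reactant end of the path; unless something else is named they are given in electronic energy, in the gas phase, at ωB97M-V/def2-TZVP//B3LYP-D3(BJ)/def2-SVP. With the group on C8 exchanged, from the trimethylsiloxy member to the phenyl member the barrier in electronic energy above the minimum at the reactant end of the path at ωB97M-V/def2-TZVP//B3LYP-D3(BJ)/def2-SVP in the gas phase goes down by 2.8 kcal/mol, from 52.7 kcal/mol to 49.9 kcal/mol.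

Next, the transition states. The bond orders are of Wiberg's kind, in the IAO basis, at B3LYP-D3(BJ)/def2-SVP. C1 is the neighbour of C8. The bond to ask about next is C1-H1, set beside H7-C7 across the ring. In the trimethylsiloxy member, H7-C7 at the transition state of the trimethylsiloxy member, 1.51 Å, and C1-H1, 1.50 Å, are about the same. Reading the progress of those two bonds, at the transition state of the trimethylsiloxy member, H7-C7 and C1-H1 are about equally far along.

Turning to the phenyl member, H7-C7 at the transition state of the phenyl member, 1.51 Å, and C1-H1, 1.50 Å, are about the same. For its progress, H7-C7 and C1-H1 are about equally far along at the transition state of the phenyl member.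

What about H7-H1, the new bond, and how evenly the three bonds change? The two members are about the same in the H7-H1 distance, the H7-C7 distance, the C1-H1 distance, the mean share of their change in bond order that the three forming and breaking bonds have made and the synchronicity, all at the transition state. And where does the saddle point stand between the two ends of the path? The transition state is central in both members.

Then the end of the step, with the benzene ring and the hydrogen molecule in place: the reaction energy in electronic energy between the minima at the two ends of the path at ωB97M-V/def2-TZVP//B3LYP-D3(BJ)/def2-SVP in the gas phase for the trimethylsiloxy member, 2.1 kcal/mol, is higher than that for the phenyl member, 0.5 kcal/mol.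

One pair of barriers remains for you to set beside the first pair. The calculation has a 48.7 kcal/mol barrier in electronic energy above the minimum at the reactant end of the path at B3LYP-D3(BJ)/def2-SVP in the gas phase for the trimethylsiloxy member. Next to it stands a 46.4 kcal/mol barrier in electronic energy above the minimum at the reactant end of the path at B3LYP-D3(BJ)/def2-SVP in the gas phase for the phenyl member.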